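`[H]/N=[CH:8]/[O:6][C:1](C)=O`

Look at what the drawing puts on the reacting atoms: C1 is the carbonyl carbon of an acetyl group, with its methyl group and its carbonyl oxygen, and it is tied through O6 to C8, which carries H8 and a double bond to a nitrogen bearing one hydrogen: `[H]/N=[CH:8]/[O:6][C:1](C)=O>>C[CH:1]=O.N=[C:8]=[O:6]`. This step is classed by the bonds that change in it: a carbon-hydrogen bond forms, a carbon-hydrogen bond breaks, a carbon-oxygen bond breaks and a carbon-oxygen single bond becomes a double bond; the other members are steps that start from one molecule, taken from two public data sets and computed anew, that share this pattern. Of a structure only the changing bonds, and which of them have an atom in common, decide on membership; 9 non-hydrogen atoms is the largest member's size.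

What do you have here? You have one molecule, with an acetyl group and an imine carbon joined by a single oxygen bridge, O6. How many molecules come out? Two, as you can read from the right-hand side of the reaction. Where does H8 go? It starts on C8 and ends on C1: C8-H8 breaks and C1-H8 forms. And the bridge? C1-O6 breaks, and that cuts the molecule in two, while O6-C8 rises to a double bond. At the saddle point, C1, O6, C8 and H8 form a ring of four atoms. What do you get? The acetyl side comes away as acetaldehyde, with the former H8 on C1 where O6 stood; the other side comes away as isocyanic acid, with C8 doubly bonded to O6 and to nitrogen and bearing no hydrogen.

Barriers from the minimum at the reactant end of the path, in electronic energy, in the gas phase, on geometries optimised at B3LYP-D3(BJ)/def2-SVP. This step's barrier is 67.2 kcal/mol at M06-2X/def2-TZVP and 65.1 kcal/mol at ωB97M-V/def2-TZVP: it moves by -2.1 kcal/mol. That move has a median of -2.3 kcal/mol in its class (64 steps computed alike) and runs from -2.9 kcal/mol to -1.5 kcal/mol in eight of ten: this step lies inside that span. With the median of the class added, the barrier at M06-2X/def2-TZVP met the one at ωB97M-V/def2-TZVP within 0.8 kcal/mol in eight of ten or more of the counted steps; the same sum and allowance serve for a next step computed alike. Taken as it is, this step's barrier at M06-2X/def2-TZVP misses the one at ωB97M-V/def2-TZVP by 2.1 kcal/mol; once the median is added the distance is 0.2 kcal/mol (the sum: 64.9 kcal/mol): within the allowance. This step is one of the 64 steps counted.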